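Two groups sit on the reacting ring of `CC(C)(C)[n:3]1[n:8][n:2][c:5](C(F)(F)F)[n:7]1>>CC(C)(C)[N-:3][N+:7]#[C:5]C(F)(F)F.[N:8]#[N:2]`: a tert-butyl group, with three methyl groups on one carbon, on N3, and a trifluoromethyl group, with three fluorines on one carbon, on C5. As drawn, from left to right, this step is a loss of dinitrogen from a 2-substituted tetrazole to a nitrile imine.

The reactant is a five-membered ring of four nitrogens and one carbon, linked in the order N3, N8, N2, C5, N7 and closed by a bond from N7 to N3, and no ring atom bears hydrogen. Two ring bonds break, C5-N2 and N3-N8. The two nitrogens cut out in this way, N8 and N2, make up the dinitrogen product, drawn with a triple bond between them. The open-chain product runs from the tert-butyl group through N3 and N7 to C5 and on to the trifluoromethyl group. It is drawn with a formal negative charge on N3, a formal positive charge on N7 and a triple bond between N7 and C5.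

Barriers are heights above the reactant at its lowest located minimum; all barriers rest on electronic energies from B3LYP-D3(BJ)/def2-SVP; the geometries are those optimised in the gas phase, and a solvent model enters by single-point energies on them. This step's barrier is 44.8 kcal/mol in the gas phase and 46.8 kcal/mol in a conductor-like polarizable continuum model of toluene; that makes a shift of +2.0 kcal/mol. With 274 steps of this class counted, this change of medium moves the barrier by +1.7 kcal/mol in the median; +0.6 kcal/mol to +2.0 kcal/mol covers eight of ten steps; this step is one of the counted; it lies at the upper edge of that span. If a further step of this class is in question, add 1.7 kcal/mol to the value in the gas phase, and the result estimates that step's barrier in the conductor-like model of toluene, plus or minus 1.1 kcal/mol, the span's greatest distance from the median; that margin is on the change of medium alone; more than half of the median shift is margin here (1.1 kcal/mol of 1.7 kcal/mol): the direction carries to a further step, the size much less so. Worked through for this step, 44.8 kcal/mol plus 1.7 kcal/mol equals 46.5 kcal/mol, beside 46.8 kcal/mol computed in the conductor-like model of toluene; the two lie 0.3 kcal/mol apart, inside the margin; the barrier in the gas phase, left as it is, lies 2.0 kcal/mol from the value computed in the conductor-like model of toluene.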